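In `Brc1ccc([C:7]#[CH:5])cc1.C[B:3](C)[Cl:6]>>C[B:3](C)/[CH:5]=[C:7](/c1ccc(Br)cc1)[Cl:6]`, the alkyne carbon C7 carries a benzene ring with a bromine para to it, and the end carbon C5 carries one hydrogen. The second molecule is a boron chloride: B3 has three bonds, to two methyl groups and to the chlorine Cl6. The four atoms that react are C5, C7, B3 and Cl6. The step drawn here, read from left to right, is a haloboration of an alkyne, boron and the halogen adding to one side over four centres. On the boron side, the new bond C5-B3 forms at the end carbon, the one with the hydrogen. On the chlorine side, the new bond C7-Cl6 forms at the carbon with the ring. The bond B3-Cl6 breaks, and the triple bond C5-C7 becomes a double bond. The product is `C[B:3](C)/[CH:5]=[C:7](\[Cl:6])c1ccc(Br)cc1`, in which C5 bears boron and hydrogen, C7 bears chlorine and the ring, and boron and chlorine stand on the same side of the new double bond. Gas phase, electronic energies, barriers from the separated molecules; the geometries come from B3LYP-D3(BJ)/def2-SVP. This step's barrier reads 18.3 kcal/mol at B3LYP/def2-SVP and 11.1 kcal/mol at B3LYP-D3(BJ)/def2-SVP, a move by -7.2 kcal/mol. Eight of ten of the 53 steps of its class computed alike show a move between -10.4 kcal/mol and -6.1 kcal/mol, with a median of -8.0 kcal/mol: this step lies inside that span. The barrier at B3LYP-D3(BJ)/def2-SVP of a next step computed alike is estimated by its barrier at B3LYP/def2-SVP with the class's median added, give or take 2.4 kcal/mol: of the steps counted, eight of ten or more bear that out. Taken as it is, this step's barrier at B3LYP/def2-SVP misses the one at B3LYP-D3(BJ)/def2-SVP by 7.2 kcal/mol; with the median added the sum reads 10.3 kcal/mol and misses by 0.8 kcal/mol: within the allowance. This step does not belong to the 53 steps counted.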